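In `C[CH2:1]C.O=[C:3]1CCC[NH:8]1>>C[CH:1](C)[C:3](=O)CCC[NH2:8]`, C1-C3 forms, N8-H1 forms, C1-H1 breaks and C3-N8 breaks. The steps of one class all share one pattern of changing bonds between the same elements; in this step a carbon-carbon bond forms, a hydrogen-nitrogen bond forms, a carbon-hydrogen bond breaks and a carbon-nitrogen bond breaks; the members are steps that start from two molecules, taken from a public data set and computed anew. The class takes in which changing bonds share an atom and leaves out all else in a structure; in size the members go up to 10 non-hydrogen atoms.

What are the two molecules? One is propane, a chain of three carbons. C1 is its central carbon, with two methyl groups and two hydrogens, and H1 is the hydrogen that reacts. The other is a five-membered lactam, whose ring holds C3, N8 and three methylene groups.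

What sits at the reacting atoms? C3 is the carbonyl carbon of the lactam: it bears a double-bonded oxygen, a ring methylene group and N8. N8 is the ring nitrogen: it bears C3, a ring methylene group and one hydrogen.

Which atoms exchange partners? H1 changes from C1 to N8, and C3 exchanges N8 for C1. At the saddle point C1, C3, N8 and H1 make up a ring of four atoms.

What is new in the product? The lactam ring is open, and `C[CH:1](C)[C:3](=O)CCC[NH2:8]` is an open-chain amino ketone. C3 is now a ketone carbon bearing an isopropyl group, and N8 is the nitrogen of a primary amine, with the former H1 as one of its two hydrogens.

The two barriers are taken from the separated molecules; one level serves throughout, B3LYP-D3(BJ)/def2-SVP in the gas phase, for geometries and harmonic frequencies too; in this class two molecules meet at the saddle point. No vibration is ever at rest; what all of them keep at absolute zero is the zero-point energy, and its change enters the barrier. This step's barrier is 74.9 kcal/mol in electronic energy and 72.5 kcal/mol with zero-point energy: a correction of -2.4 kcal/mol. In the 130 steps counted for this class the median correction is -1.6 kcal/mol, four in five from -2.6 kcal/mol to -0.4 kcal/mol; this step's correction lies inside that range. With 1.6 kcal/mol taken off, the electronic barrier met the barrier with zero-point energy within 1.2 kcal/mol in at least four of five counted steps; the same serves for a further step of the class. Checked on this step itself: 73.3 kcal/mol from the rule, 72.5 kcal/mol from the calculation, a distance of 0.8 kcal/mol, inside the margin.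

How often such an estimate holds was counted on some computed cases of the class; for further cases it may hold less often.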